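`O=[c:5]1[o:1][c:2](-c2cccc(-c3cc(F)cc(F)c3)c2)[n:6][s:3]1`

An aryl group sits on C2, a carbonyl oxygen sits on C5, and C5 is bonded to both S3 and O1 in the starting material: `O=[c:5]1[o:1][c:2](-c2cccc(-c3cc(F)cc(F)c3)c2)[n:6][s:3]1>>O=[C:5]=[O:1].Fc1cc(F)cc(-c2cccc([C:2]#[N+:6][S-:3])c2)c1`. The step drawn here, read from left to right, is a loss of carbon dioxide from a 1,3,4-oxathiazol-2-one to a nitrile sulfide. The starting material `O=[c:5]1[o:1][c:2](-c2cccc(-c3cc(F)cc(F)c3)c2)[n:6][s:3]1` is a single molecule with a five-membered ring and no formal charges. Going round that ring, C5 is bonded to O1, O1 to C2, C2 to N6, N6 to S3, and S3 back to C5. No ring atom bears a hydrogen. The aryl group on C2 is a benzene ring, and a second benzene ring is attached to it meta to C2. That outer ring carries two fluorine atoms, each meta to the link between the two benzene rings. The product side has two separate molecules. One is carbon dioxide, `O=[C:5]=[O:1]`, built from C5, O1 and the carbonyl oxygen on C5. The other is the nitrile sulfide `Fc1cc(F)cc(-c2cccc([C:2]#[N+:6][S-:3])c2)c1`, an open chain of C2, N6 and S3 attached to the aryl group. Two ring bonds break: C2-O1 and S3-C5. C5-O1 rises to a double bond, which gives C5 two double bonds to oxygen. C2-N6 is drawn as a triple bond on the product side. There, C2 has the aryl group and N6 as its two partners. N6 carries a formal positive charge and S3 a formal negative charge, with S3 bonded to N6 alone. No bond appears between atoms that were apart in the ring. Electronic energies in the gas phase are used throughout; both levels are run on one set of geometries, from B3LYP-D3(BJ)/def2-SVP; by reaction energy is meant the difference between the separate, relaxed molecules of the two sides. This step's reaction energy reads 17.6 kcal/mol at M06-2X/def2-TZVP and 22.3 kcal/mol at ωB97M-V/def2-TZVP; the shift is +4.7 kcal/mol. In this class, with 261 steps counted, shifts run from +4.4 kcal/mol to +5.0 kcal/mol in eight cases of ten, with a median of +4.7 kcal/mol; among those counted, this step lies inside that span. For a further step of this class, the estimate of the reaction energy at ωB97M-V/def2-TZVP is the value at M06-2X/def2-TZVP plus 4.7 kcal/mol, usually to within 0.3 kcal/mol, that span's farthest reach from its median; such a margin covers the move from one level to the other and says nothing of the error left at the second. On this step 17.6 kcal/mol plus 4.7 kcal/mol gives 22.3 kcal/mol, which is the value computed at ωB97M-V/def2-TZVP to the tenth.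

How often such an estimate holds was counted on some computed cases of the class; for further cases it may hold less often.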